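`Clc1ccc([C:1]#[N+:9][S-:7])cc1.CC[C:5]#[CH:6]>>CC[c:5]1[s:7][n:9][c:1](-c2ccc(Cl)cc2)[cH:6]1`

`Clc1ccc([C:1]#[N+:9][S-:7])cc1.CO[C:5]#[CH:6]>>CO[c:5]1[s:7][n:9][c:1](-c2ccc(Cl)cc2)[cH:6]1`

The pair shown is made of two reactions of a single class: from left to right as drawn, a 1,3-dipolar cycloaddition of a nitrile sulfide to an alkyne each time.

Both reactions start from one nitrile sulfide, with a chlorophenyl ring attached at C1, a triple bond C1-N9, a formal positive charge on N9 and a formal negative charge on S7. Its partner in each reaction is a terminal alkyne, with a triple bond C6-C5 and a hydrogen on C6. These two separate molecules stand on the left-hand side of each reaction; the right-hand side holds one molecule, with a five-membered ring made up of S7, N9, C1, C6 and C5. The right-hand side has two bonds that the left-hand side lacks: C1-C6 forms and S7-C5 forms, and these close the ring. No bond between labelled atoms is gone; C1-N9 and C6-C5, drawn as triple bonds on the left-hand side, stand as ring bonds on the right-hand side, where the formal charges are absent. The one changed group stands on C5. In the ethyl member, C5 carries an ethyl group, attached through its methylene carbon; in the methoxy member, C5 carries a methoxy group, attached through its oxygen. On the left-hand side that group sits on the alkyne carbon C5, on the right-hand side on the ring carbon C5, bonded to S7 and C6: on each side directly on an atom whose bonds change.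

Only the level changes; the reaction energies stay electronic and in the gas phase; which member has the lower, that is the more negative, reaction energy is said only for differences above 1.0 kcal/mol; right-hand side less left-hand side, taken between the separate, relaxed molecules of the two sides: that is either member's reaction energy; structures are not part of the comparison: reactants and products are those optimised at B3LYP-D3(BJ)/def2-SVP for both levels. The ethyl member's reaction energy at B3LYP/def2-SVP amounts to -72.7 kcal/mol, the methoxy member's to -79.9 kcal/mol; the methoxy member's reaction energy is the lower of the two, by 7.2 kcal/mol. At B3LYP-D3(BJ)/def2-SVP, -80.6 kcal/mol is computed as the reaction energy of the ethyl member, -87.2 kcal/mol as that of the methoxy member; the two differ by 6.6 kcal/mol, with the methoxy member the lower. The methoxy member's reaction energy less the ethyl member's equals the energy of an exchange on paper, in which the methoxy member's reaction runs forwards and the ethyl member's backwards. The ethyl member's reaction energy shifts by -7.9 kcal/mol between B3LYP/def2-SVP and B3LYP-D3(BJ)/def2-SVP; the methoxy member's shifts by -7.3 kcal/mol; the difference reads -7.2 kcal/mol at B3LYP/def2-SVP and -6.6 kcal/mol at B3LYP-D3(BJ)/def2-SVP and so changes by 0.6 kcal/mol. In this class, where 363 pairs of 281 reactions are counted, the median shift of a reaction energy is 8.2 kcal/mol in size, the median change of a difference 0.3 kcal/mol; eight in ten differences change by 0.9 kcal/mol or less; a lower member is named at B3LYP/def2-SVP in 216 pairs; at B3LYP-D3(BJ)/def2-SVP that member stays lower in 176, gives way in none, and the call is too close in 40; this pair was itself counted. For one more pair from the class, take the difference at B3LYP-D3(BJ)/def2-SVP to be its value at B3LYP/def2-SVP: within 0.9 kcal/mol of that value eight times out of ten; the ranking is kept in 176 of 216 ranked pairs; for a single reaction energy the median shift is 8.2 kcal/mol, two times the difference's 0.3 kcal/mol or more; what is measured is the change of level, not the error of either level. Held against that rule, this pair's difference changes by 0.6 kcal/mol, within the rule's 0.9 kcal/mol; at B3LYP/def2-SVP as at B3LYP-D3(BJ)/def2-SVP, the lower reaction energy belongs to the methoxy member.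

How often such an estimate holds was counted on some computed cases of the class; for further cases it may hold less often.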